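`CO[C@:8]12[CH:7]=[CH:5][C@H:3]([O:10][C:2]1=O)[CH:6]=[C:1]2C(F)(F)F>>CO[c:8]1[cH:7][cH:5][cH:3][cH:6][c:1]1C(F)(F)F.O=[C:2]=[O:10]`

`CO[C@@:8]12[CH:7]=[CH:5][C@@H:3]([O:10][C:2]1=O)[CH:6]=[C:1]2C>>CO[c:8]1[cH:7][cH:5][cH:3][cH:6][c:1]1C.O=[C:2]=[O:10]`

Taken from left to right as drawn, the one reaction is a retro-Diels-Alder loss of carbon dioxide from the bicyclic adduct of a 2-pyrone and an alkyne and so is the other.

Same frame in the trifluoromethyl member and the methyl member, with the same labels on it. Left-hand side: one bicyclic molecule with bridgeheads C8 and C3. Three bridges join them: C7 and C5, linked by a double bond; C1 and C6, also linked by a double bond; and C2 with O10, a carbonyl carbon bonded to the ring oxygen, which makes this bridge a lactone. C8 carries a methoxy group. Right-hand side: two molecules, a benzene ring built from C8, C7, C5, C3, C6 and C1, and carbon dioxide built from C2, O10 and the carbonyl oxygen.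

Two bonds break, the same two in both members: C8-C2 and C3-O10. Nothing links two atoms that were unbonded on the left. O10-C2 rises to a double bond. C8-C7, C8-C1, C5-C3 and C3-C6, drawn single on the left, are bonds of the benzene ring on the right, and so are C7-C5 and C1-C6, drawn double on the left.

The one change between the members is the group on C1: trifluoromethyl in one, methyl in the other. On the left it sits on a carbon of the C1-C6 double bond. C1 holds neither breaking bond, but it is bonded to C8, one end of C8-C2, and C3, an end of C3-O10, is reached from C1 through C6. On the right the group stands on the ring carbon next to C8, the carbon with the methoxy group.

A reaction energy is, for both members, the difference between the separate, relaxed molecules of the two sides, left-hand side subtracted from right-hand side; a difference of 1.0 kcal/mol or less is too close to call; above that, the lower reaction energy is the more negative or less positive one; neither the kind of energy nor the level changes: each number is an electronic reaction energy at B3LYP-D3(BJ)/def2-SVP; in the solvent model no structure is relaxed again: reactants and products stand as optimised in the gas phase.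

In the gas phase the trifluoromethyl member shows a reaction energy of -55.0 kcal/mol, the methyl member one of -51.5 kcal/mol: the trifluoromethyl member is lower in reaction energy by 3.5 kcal/mol.

The reaction energies in a conductor-like polarizable continuum model of acetonitrile are -52.8 kcal/mol (the trifluoromethyl member) and -49.4 kcal/mol (the methyl member); the difference comes to 3.4 kcal/mol, and the lower value belongs to the trifluoromethyl member.

The difference, the methyl member's reaction energy less the trifluoromethyl member's, is itself a reaction energy: that of a formal exchange, the methyl member's reaction run forwards and the trifluoromethyl member's run backwards.

Between the gas phase and the conductor-like model of acetonitrile the shifts in reaction energy are +2.2 kcal/mol for the trifluoromethyl member, +2.1 kcal/mol for the methyl member; the difference was +3.5 kcal/mol and becomes +3.4 kcal/mol: a change of 0.1 kcal/mol.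

From 245 reactions of this class 326 pairs were formed and counted: the median sizes are 3.1 kcal/mol for the shift of a reaction energy and 0.3 kcal/mol for the change of a difference; in eight pairs out of ten the change stays at 0.5 kcal/mol or less; for the 247 pairs that can be ranked in the gas phase, the ranking in the conductor-like model of acetonitrile is the same in 234, reversed in none and too close to call in 13; that count includes this pair.

If a further pair from the class is to be judged, carry the difference in the gas phase over unchanged; eight times out of ten the difference in the conductor-like model of acetonitrile lies within 0.5 kcal/mol of that; in 234 of the 247 ranked pairs the lower member stays the same; single reaction energies are shifted at least twice as much, 3.1 kcal/mol against 0.3 kcal/mol in the median; what is measured is the change of medium, not the error of the continuum model.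

For this pair the rule is off by 0.1 kcal/mol, a miss within the 0.5 kcal/mol that covers eight pairs in ten; in the gas phase as in the conductor-like model of acetonitrile, the lower reaction energy belongs to the trifluoromethyl member.

How often such an estimate holds was counted on some computed cases of the class; for further cases it may hold less often.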